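A: The forecaster could see the drawn structures, the bonds that change, the level and the medium, and no number of the calculation.

B: Then start from the drawing.

A: The reaction as drawn is `C=[CH:5][C:2]1(C)[N:7]=[C:4]1N>>C=[CH:5][C:4]1(N)[N:7]=[C:2]1C`. The ring has three members: C2, C4 and N7. C2 carries the methyl group and the vinyl group, attached through C5. C4 carries the amino group and is double-bonded to N7. C4-C5 forms and C2-C5 breaks, so the vinyl group moves from C2 to C4. In the drawing, C2-N7 rises to a double bond and C4-N7 drops to a single bond.

B: What did the forecaster make of that?

A: The forecaster pictured C5 bridging C2 and C4, partially bonded to both. The forecaster reasoned that this walk around the ring would be costly, because the migrating carbon would have to bond partially to two ring atoms while the imine bond shifted.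

B: And the amino group?

A: The forecaster argued that its conjugation with the carbon-nitrogen double bond would be lost, which would make the step uphill. The forecaster also thought that the amino group would make C4 less receptive to the incoming carbon. Both effects were thought to raise the barrier and push the saddle point toward the product side. The forecaster expected C4-C5 to be shorter than C2-C5 there, and it expected a late transition state.

B: Start with the energies, then.

A: What follows is electronic energy at ωB97M-V/def2-TZVP on geometries from B3LYP-D3(BJ)/def2-SVP in the gas phase wherever nothing else is named, with each barrier counted from the minimum at the reactant end of the path. The calculation has a reaction energy in electronic energy between the minima at the two ends of the path at ωB97M-V/def2-TZVP//B3LYP-D3(BJ)/def2-SVP in the gas phase that comes to 6.0 kcal/mol. The climb comes out as a barrier in electronic energy above the minimum at the reactant end of the path at ωB97M-V/def2-TZVP//B3LYP-D3(BJ)/def2-SVP in the gas phase that comes to 84.2 kcal/mol. The blind forecast of 42.0 kcal/mol for the barrier in electronic energy above the minimum at the reactant end of the path at ωB97M-V/def2-TZVP//B3LYP-D3(BJ)/def2-SVP in the gas phase was 42.2 kcal/mol too low.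

B: What kind of structure sits at the top of that climb?

A: The optimised structure has a single imaginary frequency of 824i cm-1, and the path runs in one stage.

B: How long is the forming bond?

A: Computed, that bond shows a C4-C5 distance of 1.49 Å at the product end of the path and a C4-C5 distance of 2.23 Å at the transition state. The forecast of 1.92 Å for C4-C5 was 0.31 Å too short.

B: And the breaking one?

A: Its values are a C2-C5 distance of 1.50 Å at the reactant end of the path and a C2-C5 distance of 2.29 Å at the transition state. The forecast of 2.05 Å for C2-C5 was 0.24 Å too short. Side by side, C4-C5 at the transition state, 2.23 Å, is shorter than C2-C5, 2.29 Å.

B: What do the electrons show?

A: By bond order is meant the Wiberg bond order in the IAO basis, by charge the IAO charge, at B3LYP-D3(BJ)/def2-SVP. C5, the migrating carbon, carries -0.15 e on C5 at the reactant end of the path and -0.40 e on C5 at the transition state. C2 carries 0.09 e on C2 at the reactant end of the path and 0.24 e on C2 at the transition state.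

B: And the bonds themselves?

A: The two bonds to the migrating carbon appear as C4-C5 with a bond order of 0.23 and C2-C5 with a bond order of 0.20. Within the ring stand C2-N7 with a bond order of 1.27 and C4-N7 with a bond order of 1.09.

B: Where does that place the saddle point on the path?

A: C4-C5 has made 22% of its change in bond order, and C2-C5 has made 81% of its change in bond order. C2-C5 is further along than C4-C5 at the transition state. The two forming and breaking bonds have made 52% of their change in bond order on average at the transition state. The blind forecast that the transition state would be late does not hold: the saddle point is central.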